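What the forecaster could see was a drawing: the two structures, the bonds that change, the level and the medium. What it could not see was any number from the calculation.

The step is drawn as `O=c1o[cH:3][cH:5][cH:2][cH:8]1.CO/[CH:6]=[CH:7]/C#N>>CO[C@@H:6]1[C@@H:8]2C(=O)O[C@@H:3]([CH:5]=[CH:2]2)[C@H:7]1C#N`. The step drawn here, read from left to right, is a Diels-Alder reaction of a 2-pyrone with an alkene. Partner A is `O=c1[cH:8][cH:2][cH:5][cH:3]o1`, which bears C2, C3, C5 and C8, and partner B is `CO/[CH:6]=[CH:7]/C#N`, which bears C6 and C7.

Start with the drawing. Partner A is a six-membered ring that holds one ring oxygen, with a carbonyl carbon next to that oxygen. C3 is bonded to the ring oxygen, and C8 is bonded to the carbonyl carbon. Partner B is a short chain with a methoxy group on C6 and a cyano group on C7. Two bonds form, C8-C6 and C3-C7. C6-C7 drops to a single bond and C2-C5 rises to a double bond. The ring oxygen and the carbonyl carbon stay joined and end up as a lactone bridge in the product.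

The forecaster reasoned, mistakenly, that the ring oxygen would make C3 electron-rich and that the adjacent carbonyl would make C8 electron-poor; in this ring C3 is the electron-poor end of the diene and C8 the electron-rich one. It reasoned, also mistakenly, that the cyano group would make C7 the electrophilic carbon and that the methoxy group would make C6 electron-rich; in fact the cyano group makes C6 electrophilic and the methoxy group makes C7 electron-rich. The forecaster reasoned that the pairing of C3 with C7 and of C8 with C6 would join the nucleophilic end of one partner to the electrophilic end of the other. It concluded that C3-C7 should be clearly shorter than C8-C6 at the transition state. The forecaster thought that the methoxy and cyano groups on one double bond would partly cancel one another. It expected the ring to pay a price for giving up part of its delocalisation. From those two points it inferred its barrier above the complex. The forecaster expected the transition state to sit midway along the path, with the forming bonds still long and the conjugation of the ring already much reduced.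

Now the calculation. It locates a saddle point with a single imaginary frequency of 517i cm-1, and the path has a single stage.

On the ring-oxygen side, the optimised structure has C3-C7 measuring 2.06 Å at the transition state. The forecast of 2.12 Å for C3-C7 is 0.06 Å longer than the calculated value and counts as a hit. On the carbonyl side of the ring, the same structure has C8-C6 measuring 2.31 Å. The forecast of 2.45 Å for C8-C6 is 0.14 Å longer than the calculated value and counts as a hit.

Distances are one measure of a bond, and bond orders are another. Bond orders are Wiberg bond orders in the IAO basis and charges are IAO charges, at B3LYP-D3(BJ)/def2-SVP. The saddle point shows a C3-C7 bond order of 0.47 at the transition state and a C8-C6 bond order of 0.34. The old double bond of partner B shows a C6-C7 bond order of 1.28. Inside the ring of partner A there stand a C2-C5 bond order of 1.54, a C8-C2 bond order of 1.33 and a C5-C3 bond order of 1.26. In the motion across the saddle point, C3-C7 makes up 64% of the stretching of the two forming bonds in the imaginary mode, and C8-C6 makes up 36% of the stretching of the two forming bonds in the imaginary mode. As for how far the new bonds have come, C3-C7 has made 49% of its change in bond order at the transition state, and C8-C6 has made 36% of its change in bond order. On average the two forming bonds stand at 43% of their change in bond order. The blind forecast that the transition state would be central holds: the transition state is central.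

Turning to the orbitals, partner A has the LUMO of partner A at -1.9 eV at B3LYP-D3(BJ)/def2-SVP and partner B has the HOMO of partner B at -6.8 eV at B3LYP-D3(BJ)/def2-SVP. The gap from the HOMO of partner B to the LUMO of partner A at B3LYP-D3(BJ)/def2-SVP, 4.9 eV, is smaller than the gap from the HOMO of partner A to the LUMO of partner B at B3LYP-D3(BJ)/def2-SVP, 5.7 eV. As for charge, partner A has taken up 0.05 e of charge at the transition state, and partner B has given up 0.05 e of charge at the transition state.

Energy comes next. Unless something else is named, an energy here is an electronic energy at ωB97X-D/def2-TZVP on geometries from B3LYP-D3(BJ)/def2-SVP in the gas phase, and a barrier is counted from the complex of the two partners. The step as a whole comes to a reaction energy of -11.6 kcal/mol in electronic energy between the minima at the two ends of the path at ωB97X-D/def2-TZVP//B3LYP-D3(BJ)/def2-SVP in the gas phase.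

Pulling both partners into the geometry of the saddle point has a price. The electronic distortion energy of partner A at B3LYP-D3(BJ)/def2-SVP in the gas phase, 25.8 kcal/mol, is larger than that of partner B, 17.6 kcal/mol.

Now the barrier itself. Keeping the structures of the saddle point and of the minima on both sides as B3LYP-D3(BJ)/def2-SVP gave them, the barrier in electronic energy above the complex of the two partners in the gas phase is 27.7 kcal/mol at B3LYP-D3(BJ)/def2-SVP, 30.4 kcal/mol at B3LYP-D3(BJ)/def2-TZVP, 29.3 kcal/mol at M06-2X/def2-TZVP, 25.8 kcal/mol at PBE0-D3(BJ)/def2-TZVP and 32.4 kcal/mol at ωB97X-D/def2-TZVP. The blind forecast of 22.0 kcal/mol for the barrier in electronic energy above the complex of the two partners at ωB97X-D/def2-TZVP//B3LYP-D3(BJ)/def2-SVP in the gas phase lies 10.4 kcal/mol under the calculated value.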